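Note to self, start from the drawing: `C/[N:9]=[C:3](C)/[CH:8]=[C:2](/c1cccnc1)[CH3:5]>>C[NH:9]/[C:3](C)=[CH:8]\[C:2](c1cccnc1)=[CH2:5]`. N9 carries a methyl group and is double-bonded to C3. C3 bears a second methyl group and is joined to the chain carbon C8. C8 is double-bonded to C2, and C2 bears the pyridyl ring and the methyl carbon C5, which holds H5. Reading across to the right side, H5-C5 breaks and H5-N9 forms. C5-C2 rises to a double bond and C8-C3 rises to a double bond. C2-C8 drops to a single bond and C3-N9 drops to a single bond, which leaves C5 as a terminal methylene.

As drawn, from left to right, this step is a [1,5] sigmatropic shift of hydrogen from a methyl group, cis to the imine carbon and facing the lone pair of nitrogen, to the nitrogen of a 1-azadiene, giving a dienamine.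

What would one expect from these structures alone? The forecaster mistook the methyl carbon-hydrogen bond, which is allylic, for an unactivated one, and reasoned that breaking it would be the costly part. It expected that cost to set the barrier. Nitrogen should accept hydrogen better than carbon and should ease the barrier a little. The forecaster also supposed, mistakenly, that the pyridyl ring on C2 would delocalize the developing charge a little; the ring sits on the middle carbon of the allyl unit from C5 to C8, so charge on those ends cannot spread into it by resonance. The forecaster judged the two ends to lie close in energy, so the transition state should sit roughly midway with H5 about equally shared between C5 and N9. The forecaster pictured the hydrogen moving in a single event. It reasoned that the carbon-hydrogen bond would break and the nitrogen-hydrogen bond would form in the same motion, so the path should run with no pause and neither bond change should clearly precede the other.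

Now the path itself. Conventions for these notes: unless something else is named, barriers are counted from the minimum at the reactant end of the path and given in electronic energy, in the gas phase, at B3LYP-D3(BJ)/def2-SVP. Also, by bond order is meant the Wiberg bond order in the IAO basis, by charge the IAO charge.

Watch H5-C5 and H5-N9 from here on. 2% into the stretch of the path in which the bonds change, the electronic energy at B3LYP-D3(BJ)/def2-SVP in the gas phase stands at 8.1 kcal/mol above the minimum at the reactant end of the path; H5-N9 is 1.90 Å long (bond order 0.06), H5-C5 is 1.10 Å long (0.87).

Where does the transition state lie? 44% of the stretch of the path in which the bonds change lies before the transition state. At that saddle point, H5-C5 and H5-N9 are about equally far along at the transition state. The blind forecast that the transition state would be central holds: judged by how far the bond changes have come at the transition state, 50% on average (under 40% early, over 60% late), the transition state is central; the per cent of the stretch says where it lies on the way, which is another measure.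

How high does the climb go? The better functional on this geometry gives a barrier of 25.6 kcal/mol at ωB97M-V/def2-TZVP//B3LYP-D3(BJ)/def2-SVP in the gas phase, in electronic energy, above the minimum at the reactant end of the path. Beside it stands a barrier of 21.5 kcal/mol at B3LYP-D3(BJ)/def2-SVP in the gas phase, in electronic energy, above the minimum at the reactant end of the path. The blind forecast of 33.0 kcal/mol for the barrier in electronic energy above the minimum at the reactant end of the path at B3LYP-D3(BJ)/def2-SVP in the gas phase lies 11.5 kcal/mol over the calculated value.

Do the two bonds change together or one after the other? The blind forecast that the two bonds would change together along the path is left without a verdict here. Bond by bond, H5-C5 is half changed at 43% of the stretch of the path in which the bonds change, and H5-N9 is half changed at 44% of that stretch. For the overall shape of the path, the blind forecast that the path would run in one stage holds: along the path the bonds change in one stage.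

Then the same pair, H5-N9 and H5-C5, once more. 53% into the stretch of the path in which the bonds change, the electronic energy at B3LYP-D3(BJ)/def2-SVP in the gas phase stands at 18.7 kcal/mol above the minimum at the reactant end of the path; H5-N9 is 1.18 Å long (bond order 0.61), H5-C5 is 1.53 Å long (0.27).

From the point at 53% of that stretch the energy has 18.5 kcal/mol yet to fall to the minimum at the product end of the path. The step as a whole carries a 0.2 kcal/mol reaction energy at B3LYP-D3(BJ)/def2-SVP in the gas phase, in electronic energy, between the minima at the two ends of the path.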